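One bond has to be made in `C(c1c[c:4]c(cc1)N(C[CH:3]=[CH2:9])C=O)n1c2c(c(N(C)C)nc(n2)C(F)(F)F)nc1>>C(n1cnc2c(N(C)C)nc(nc21)C(F)(F)F)c1c[c:4]2[C@H:3](CN(C=O)c2cc1)[CH2:9]`: C3-C4. No bond is drawn as broken, and C9-C3 falls to a single bond. As drawn, the step is a five-membered ring closure by an aryl radical on an allyl group.

What sits on the reacting atoms? In the reactant, C4 is the ring carbon that bears the radical, next to the ring carbon that carries nitrogen. That nitrogen holds a formyl group and the allyl group, whose methylene is joined to C3. C3 bears one hydrogen and is double-bonded to C9, the terminal methylene carbon. Para to the nitrogen, a methylene links the benzene ring to the fused heterocycle with its dimethylamino and trifluoromethyl groups. In the product, C9 is a radical methylene on C3, outside the new ring, and that ring holds C3, C4 and the nitrogen.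

How far apart are C3 and C4 at the transition state, and how long is C9-C3 there? The computation finds a C3-C4 length of 2.31 Å in the transition state and a C9-C3 distance of 1.34 Å in the transition structure. For comparison, the optimised structures have a C9-C3 separation of 1.32 Å at the reactant end. They also have C3-C4 of length 1.52 Å at the product end and a C9-C3 distance of 1.48 Å at the path's end.

What is the barrier? For the energies, gas-phase electronic energy is meant, measured from the path's first minimum. The source of the geometries and energies is OrbMol v2 (a neural network potential). The climb comes out as a barrier of 2.1 kcal/mol. The path was followed from one initial conformer.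

And where does the step finish? The computed answer is a -34.8 kcal/mol reaction energy from one end of the path to the other. The potential approximates ωB97M-V with def2-TZVPD.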